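For the step `C[CH2:7][CH:4](N)[NH:2][CH:3](C)[CH2:9]C>>C/[CH:7]=[CH:4]/N.[H]/[N:2]=[CH:3]/C.C[CH3:9]`, how high is the barrier at each level of theory on hand, and how far does each value lie from the one at the level of the geometry?

C9-H7 forms. C7-H7 breaks, C4-N2 breaks and C3-C9 breaks. C4-C7 rises to a double bond, and C3-N2 rises to a double bond. The reactant `C[CH2:9][CH:3](C)[NH:2][CH:4](N)[CH2:7]C` is an open chain in which N2 links C3 and C4; C4 also carries an amino group and C7, while C3 also carries a methyl group and C9. One molecule thus gives three: `C/[CH:7]=[CH:4]/N`, `[H]/[N:2]=[CH:3]/C` and `C[CH3:9]`. H7 starts on C7 and ends on C9. At the saddle point the reacting atoms C7, H7, C9, C3, N2 and C4 form a ring of six atoms.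

This saddle point and the minima on both sides were optimised at B3LYP-D3(BJ)/def2-SVP. M06-2X/def2-TZVP and ωB97M-V/def2-TZVP enter as single points on those geometries. What barrier does each of the three levels give, and what reaction energy?

Energies are given in electronic energy at B3LYP-D3(BJ)/def2-SVP in the gas phase, unless something else is named, and a barrier is counted from the minimum at the reactant end of the path. The geometry's own level assigns the step a barrier in electronic energy above the minimum at the reactant end of the path at B3LYP-D3(BJ)/def2-SVP in the gas phase that comes to 85.2 kcal/mol. The first single point yields a barrier in electronic energy above the minimum at the reactant end of the path at M06-2X/def2-TZVP//B3LYP-D3(BJ)/def2-SVP in the gas phase that comes to 94.4 kcal/mol. The other single point yields a barrier in electronic energy above the minimum at the reactant end of the path at ωB97M-V/def2-TZVP//B3LYP-D3(BJ)/def2-SVP in the gas phase that comes to 95.1 kcal/mol.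

Now the reaction energies, in the same order. The geometry's own level assigns the step a reaction energy in electronic energy between the minima at the two ends of the path at B3LYP-D3(BJ)/def2-SVP in the gas phase that comes to 19.3 kcal/mol. The first single point yields a reaction energy in electronic energy between the minima at the two ends of the path at M06-2X/def2-TZVP//B3LYP-D3(BJ)/def2-SVP in the gas phase that comes to 23.1 kcal/mol. The other single point yields a reaction energy in electronic energy between the minima at the two ends of the path at ωB97M-V/def2-TZVP//B3LYP-D3(BJ)/def2-SVP in the gas phase that comes to 21.9 kcal/mol.

That leaves the shifts of the barrier against the geometry's own level, again in the same order. For the first single point, in electronic energy in the gas phase, the change from B3LYP-D3(BJ)/def2-SVP to M06-2X/def2-TZVP//B3LYP-D3(BJ)/def2-SVP raises the barrier, counted from the minimum at the reactant end of the path, by 9.2 kcal/mol. For the other single point, in electronic energy in the gas phase, the change from B3LYP-D3(BJ)/def2-SVP to ωB97M-V/def2-TZVP//B3LYP-D3(BJ)/def2-SVP raises the barrier, counted from the minimum at the reactant end of the path, by 9.8 kcal/mol.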